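Read the groups in `C[C:5]1=[CH:9]CC[CH:2]=[CH:4]1.COC(=O)[C:1]#[C:6]C(F)(F)F>>COC(=O)[C:1]1=[C:6](C(F)(F)F)[C@@H:9]2CC[C@H:2]1[CH:4]=[C:5]2C` atom by atom. The cyclic reactant has a ring of six atoms, and C5 in that ring carries a methyl group. C5 stands next to C9, one of the two ring carbons that meet the alkyne. The other is C2, with C4 beside it, and C4 carries a hydrogen. On the alkyne, C1 carries the ester group and C6 carries the trifluoromethyl group.

Which bonds change? The product has C9 joined to C6 and C2 joined to C1, so two new bonds form, C9-C6 and C2-C1. In the ring, C9-C5 and C4-C2 drop to single bonds and C5-C4 rises to a double bond. C6-C1 is triple in the alkyne and double in the product. At the saddle point the reacting atoms form a ring of six atoms. That saddle point and the minima on both sides were optimised at B3LYP-D3(BJ)/def2-SVP, and every other level here is a single point on those geometries.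

As drawn, from left to right, this step is a Diels-Alder reaction with an alkyne as the dienophile. Turning an acyl group about its bond to the alkyne carbon can give more than one saddle point, and only one of them is given here, so its barrier is not shown to be the lowest; in a check of twelve reactions of ester and ketone alkynes (b3lyp-d3bj with def2-svp, three starts each, one group turned) two or three were found, the next about as high as the lowest on ten.

Two questions remain open. How far does the barrier differ from level to level on these structures, and how high is it at each one? What follows is electronic energy at B3LYP-D3(BJ)/def2-SVP in the gas phase, with each barrier counted from the separated molecules, wherever nothing else is named.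

Take the shifts in turn, beginning with the level that shares its basis set with the geometry's own level: set against B3LYP-D3(BJ)/def2-SVP, B3LYP/def2-SVP//B3LYP-D3(BJ)/def2-SVP raises the barrier, counted from the separated molecules, by 11.6 kcal/mol; both barriers are in electronic energy in the gas phase.

A second basis set comes next, with the name of the functional kept: set against B3LYP-D3(BJ)/def2-SVP, B3LYP-D3(BJ)/def2-TZVP//B3LYP-D3(BJ)/def2-SVP raises the barrier, counted from the separated molecules, by 4.8 kcal/mol; both barriers are in electronic energy in the gas phase.

Another functional on that basis set closes the series: set against B3LYP-D3(BJ)/def2-SVP, PBE0-D3(BJ)/def2-TZVP//B3LYP-D3(BJ)/def2-SVP raises the barrier, counted from the separated molecules, by 2.6 kcal/mol; both barriers are in electronic energy in the gas phase.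

And the barriers themselves, in the same sequence? The series opens with a barrier that comes to 3.1 kcal/mol above the separated molecules, in electronic energy at B3LYP-D3(BJ)/def2-SVP in the gas phase. The next entry is a barrier that comes to 14.7 kcal/mol above the separated molecules, in electronic energy at B3LYP/def2-SVP//B3LYP-D3(BJ)/def2-SVP in the gas phase. After it stands a barrier that comes to 7.9 kcal/mol above the separated molecules, in electronic energy at B3LYP-D3(BJ)/def2-TZVP//B3LYP-D3(BJ)/def2-SVP in the gas phase. The series closes with a barrier that comes to 5.7 kcal/mol above the separated molecules, in electronic energy at PBE0-D3(BJ)/def2-TZVP//B3LYP-D3(BJ)/def2-SVP in the gas phase.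

What separates the two ends of the step, the bicyclic product and the two starting molecules? The geometry's own level gives a reaction energy of -65.0 kcal/mol between the separate, relaxed molecules of the two sides, in electronic energy at B3LYP-D3(BJ)/def2-SVP in the gas phase. The next entry is a reaction energy of -53.7 kcal/mol between the separate, relaxed molecules of the two sides, in electronic energy at B3LYP/def2-SVP//B3LYP-D3(BJ)/def2-SVP in the gas phase. After it stands a reaction energy of -55.7 kcal/mol between the separate, relaxed molecules of the two sides, in electronic energy at B3LYP-D3(BJ)/def2-TZVP//B3LYP-D3(BJ)/def2-SVP in the gas phase. The series closes with a reaction energy of -67.1 kcal/mol between the separate, relaxed molecules of the two sides, in electronic energy at PBE0-D3(BJ)/def2-TZVP//B3LYP-D3(BJ)/def2-SVP in the gas phase.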